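The bonds to be made and broken can be read from the drawing: `CC[N+:6](=[CH2:2])[O-:8].c1coc([C:4]#[CH:9])n1>>CC[N:6]1[CH2:2][C:4](c2ncco2)=[CH:9][O:8]1`. Two bonds form, C2-C4 and O8-C9. None of the links in the reactants is lost outright: C2-N6 drops to a single bond, and C4-C9, drawn triple on the left, is drawn double on the right.

In `[CH2:2]=[N+:6]([O-:8])CC` the methylene end C2 is double-bonded to N6, which carries the ethyl group and O8; N6 bears the formal positive charge and O8 the formal negative one. In `[CH:9]#[C:4]c1ncco1` the triple bond ends in C9, which carries a hydrogen, and in C4, which carries a five-membered ring holding one oxygen and one nitrogen. Joining C2 to C4 and O8 to C9 closes a new five-membered ring of N6, C2, C4, C9 and O8, and `CCN1CC(c2ncco2)=CO1` has no formal charges. The step drawn here, read from left to right, is a 1,3-dipolar cycloaddition of a nitrone to an alkyne.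

At which level was the step located? The saddle point and the minima on both sides were optimised at B3LYP-D3(BJ)/def2-SVP, and at the saddle point the reacting atoms form a ring of five atoms. M06-2X/6-31G(d) and ωB97X-D/def2-TZVP are single points on those geometries. Two questions stay open: how far does the barrier differ from level to level, and how high is it at each of them?

Energies are given in electronic energy at B3LYP-D3(BJ)/def2-SVP in the gas phase and a barrier is counted from the separated molecules, unless something else is named. What does going to M06-2X/6-31G(d) on these geometries do to the barrier? Set against B3LYP-D3(BJ)/def2-SVP, M06-2X/6-31G(d)//B3LYP-D3(BJ)/def2-SVP moves the barrier, counted from the separated molecules, by 1.0 kcal/mol: the two values count as about the same; both barriers are in electronic energy in the gas phase.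

And what does ωB97X-D/def2-TZVP do at this same saddle point? Set against B3LYP-D3(BJ)/def2-SVP, ωB97X-D/def2-TZVP//B3LYP-D3(BJ)/def2-SVP raises the barrier, counted from the separated molecules, by 6.7 kcal/mol; both barriers are in electronic energy in the gas phase.

Now the barriers themselves, in the same order. For the geometry's own level the calculation gives a barrier that comes to 3.3 kcal/mol in electronic energy above the separated molecules at B3LYP-D3(BJ)/def2-SVP in the gas phase. Next stands a barrier that comes to 4.3 kcal/mol in electronic energy above the separated molecules at M06-2X/6-31G(d)//B3LYP-D3(BJ)/def2-SVP in the gas phase. The third value is a barrier that comes to 10.0 kcal/mol in electronic energy above the separated molecules at ωB97X-D/def2-TZVP//B3LYP-D3(BJ)/def2-SVP in the gas phase.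

How much energy lies between the reactants and the ring product? The step has a reaction energy of -56.9 kcal/mol in electronic energy between the separate, relaxed molecules of the two sides at B3LYP-D3(BJ)/def2-SVP in the gas phase. Single points on the same minima yield a reaction energy of -62.8 kcal/mol in electronic energy between the separate, relaxed molecules of the two sides at M06-2X/6-31G(d)//B3LYP-D3(BJ)/def2-SVP in the gas phase. The remaining level comes out with a reaction energy of -55.2 kcal/mol in electronic energy between the separate, relaxed molecules of the two sides at ωB97X-D/def2-TZVP//B3LYP-D3(BJ)/def2-SVP in the gas phase.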